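`C[C:10]1=[CH:8][CH2:1][S:5](=O)(=O)[CH2:9][CH:4]=[C:6]1c1ccc(F)cc1>>C/[C:10]([CH:8]=[CH2:1])=[C:6](\c1ccc(F)cc1)[CH:4]=[CH2:9].O=[S:5]=O`

`C[C:10]1=[CH:8][CH2:1][S:5](=O)(=O)[CH2:9][CH:4]=[C:6]1c1ccncc1>>C/[C:10]([CH:8]=[CH2:1])=[C:6](\c1ccncc1)[CH:4]=[CH2:9].O=[S:5]=O`

One class holds both reactions shown: taken from left to right as drawn, either one is a cheletropic loss of sulfur dioxide from a 2,7-dihydrothiepine 1,1-dioxide to a hexa-1,3,5-triene whose middle double bond is cis along the chain.

In both the 4-fluorophenyl member and the 4-pyridyl member, the left-hand side is one molecule, a seven-membered ring that runs through S5, C1, C8, C10, C6, C4 and C9 and closes at S5. S5 carries two oxygen atoms and is bonded to the ring carbons C1 and C9. The ring double bonds are C8-C10 and C6-C4, and a methyl group stands on C10. The right-hand side of each member holds two molecules: sulfur dioxide, made up of S5 and its two oxygen atoms, and an open chain of six carbons in the order C1, C8, C10, C6, C4, C9. Two bonds break, C1-S5 and C9-S5. No bond joins two atoms that are unbonded on the left-hand side. C1-C8 rises to a double bond, and so do C10-C6 and C4-C9. C8-C10 drops to a single bond, and so does C6-C4. The one group that is changed stands on C6: a 4-fluorophenyl group in the 4-fluorophenyl member, a 4-pyridyl group in the 4-pyridyl member. It sits directly on an atom whose bonds change, on both sides of each reaction. C6 is bonded to neither S5, C1 nor C9; C4 stands between C6 and C9. At the ring position opposite the bond to C6, the group holds a fluorine-bearing carbon in the 4-fluorophenyl member and a nitrogen atom in the 4-pyridyl member.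

Only the kind of energy changes; level and medium stay B3LYP-D3(BJ)/def2-SVP and the gas phase; neither kind of energy has structures of its own: structures and harmonic frequencies are those of B3LYP-D3(BJ)/def2-SVP; a reaction energy is, for both members, the difference between the separate, relaxed molecules of the two sides, left-hand side subtracted from right-hand side; a difference of 1.0 kcal/mol or less is too close to call; above that, the lower reaction energy is the more negative or less positive one; free energy is meant at 298.15 K, with each molecule as an ideal gas at 1 atm; both reactions split one molecule into two; the entropy gained with the new free motion enters only the free energy, with a minus sign. The reaction energies in electronic energy are 16.6 kcal/mol (the 4-fluorophenyl member) and 16.0 kcal/mol (the 4-pyridyl member); neither is named as the lower, since 0.6 kcal/mol is too close to call. In free energy, -2.0 kcal/mol is computed as the reaction energy of the 4-fluorophenyl member, -3.9 kcal/mol as that of the 4-pyridyl member, so that the 4-pyridyl member lies 1.9 kcal/mol lower. On paper, the 4-pyridyl member's reaction forwards and the 4-fluorophenyl member's backwards add up to an exchange, whose energy is the 4-pyridyl member's reaction energy less the 4-fluorophenyl member's. On going from electronic energy to free energy the reaction energy of the 4-fluorophenyl member shifts by -18.6 kcal/mol, the one of the 4-pyridyl member by -19.9 kcal/mol; the difference reads -0.6 kcal/mol in electronic energy and -1.9 kcal/mol in free energy and so changes by 1.3 kcal/mol. For 128 counted pairs from 92 reactions of the class, a reaction energy shifts by 17.9 kcal/mol in the median, a difference by 0.3 kcal/mol (sizes only); eight in ten differences change by 0.7 kcal/mol at most; of 82 pairs with a lower member in electronic energy, that member is still the lower in free energy in 75, the other one in none, and the call is too close in 7; this pair is one of the pairs counted for the class. Looking ahead to the next pair of this class, take the difference as it stands in electronic energy and use that value in free energy: eight pairs out of ten stay within 0.7 kcal/mol; of the 82 ranked pairs the ranking survives in 75; single reaction energies are shifted at least twice as much, 17.9 kcal/mol against 0.3 kcal/mol in the median; the counts compare one setting with the other and give no verdict on the harmonic treatment. Held against that rule, this pair's difference changes by 1.3 kcal/mol, outside the rule's 0.7 kcal/mol; and a ranking is possible in free energy (the 4-pyridyl member lower) but not in electronic energy.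

How often such an estimate holds was counted on some computed cases of the class; for further cases it may hold less often.

On the same geometries the more reliable ωB97M-V/def2-TZVP gives electronic reaction energies of +24.1 kcal/mol for the 4-fluorophenyl member and +23.5 kcal/mol for the 4-pyridyl member. In free energy that makes +5.5 kcal/mol for the 4-fluorophenyl member and +3.6 kcal/mol for the 4-pyridyl member, which is uphill, not downhill.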